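Take the drawing and read off what sits on the reacting atoms: `CC(=O)[N-:9][N+:5](C)=[CH2:6].C1CC1[CH:7]=[CH2:3]>>CC(=O)[N:9]1[N:5](C)[CH2:6][C@@H:7](C2CC2)[CH2:3]1`. As drawn, from left to right, this step is a 1,3-dipolar cycloaddition of an azomethine imine to an alkene. In the azomethine imine, N9 carries the formal negative charge and an acetyl group. The central atom, N5, carries the formal positive charge and a methyl group, and it is double-bonded to C6, a methylene end with two hydrogens. The alkene is vinylcyclopropane, with a terminal double bond between C7 and C3: C7 bears the cyclopropyl group and one hydrogen, and C3 is a methylene end with two hydrogens. Two bonds form between the two molecules. C6-C7 forms between the methylene end of the azomethine imine and the alkene carbon that bears the cyclopropyl group. N9-C3 forms between the acetyl-bearing nitrogen and the methylene end of the alkene. C6-N5 drops to a single bond, and C7-C3 drops to a single bond. The product, `CC(=O)[N:9]1[CH2:3][C@H:7](C2CC2)[CH2:6][N:5]1C`, has a new five-membered ring with the two nitrogens side by side and no formal charges, and C7 is drawn as a stereocentre. The two barriers told here count from the separated molecules; in this class two molecules meet at the saddle point; all at B3LYP-D3(BJ)/def2-SVP, geometries and harmonic frequencies too, as ideal gases at 298.15 K and 1 atm each. This step's numbers are for its endo transition state. A free energy of activation holds more than the electronic barrier: the changes in zero-point energy and thermal enthalpy, and the entropy change times minus the temperature. A correction of +14.3 kcal/mol leads from this step's barrier of 8.0 kcal/mol in electronic energy to 22.3 kcal/mol in free energy. Two molecules become one unit at the saddle point, so free motion turns into vibration: the entropy term alone comes to +13.5 kcal/mol. Over 101 counted steps of the class: a median correction of +14.6 kcal/mol, +13.8 kcal/mol to +15.4 kcal/mol for four in five; this step's correction lies inside that range. An estimate for a further step of the class: its electronic barrier and 14.6 kcal/mol on top, give or take 0.8 kcal/mol; at least four counted steps in five bear that out. This step's own sum, 22.6 kcal/mol, misses the computed 22.3 kcal/mol by 0.3 kcal/mol: inside the margin.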